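The forecaster looked at this step and thought of a vinyl group with nothing conjugated to it: `[C@H]1([C@H]([C@@H](O)[C@@H](O[C@H]1C)O[C@](CC[C@H]1C(=CC[C@@H]2[C@@]1(CCCC2(C)C)C)C)([CH:1]=[CH2:3])C)OC(C)=O)O.C1CCCC([C:8]#[N+:6][O-:7])C1>>[C@@H]1(C)O[C@@H](O[C@](CC[C@@H]2[C@@]3(C)CCCC(C)([C@@H]3CC=C2C)C)([C@H:1]2[CH2:3][C:8](=[N:6][O:7]2)C2CCCCC2)C)[C@H](O)[C@@H]([C@H]1O)OC(C)=O`. The drawing shows a cycloaddition of a nitrile oxide to a terminal alkene. The forecaster was shown the drawings, the bonds that change, the method and what was asked, and no number. As drawn, C3 bonds to C8 and C1 bonds to O7. What has to be known about this step? Three things: the height of the barrier and the length of each new bond at the transition state.

The forecaster reasoned that both bonds form in a single step. Which end of the alkene should bond more readily? The forecaster argued that the fully substituted carbon beside C1 would delay bond formation at C1. It reasoned that C3 was unhindered, so the forming bond there should run ahead. An early transition state was expected, with the carbon-carbon distance shorter than the carbon-oxygen distance.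

And the height? The forecaster argued that bending the dipole at C8 and at nitrogen should make up much of the barrier. It reasoned from what simple nitrile oxides with simple alkenes should need. It expected contacts between the sugar hydroxyl groups and the dipole oxygen to hold the two partners together. Some of that contact should be lost at the transition state, and the forecaster judged that this would add a little to the barrier. The substituted carbon beside C1 should add slightly as well. The forecaster concluded with one figure for the barrier and one distance for each new bond.

What, then, does the calculation say about the height? Counting starts at the partners' complex, with gas-phase electronic energy. The neural network potential OrbMol v2 provided both energies and geometries. The potential imitates ωB97M-V with def2-TZVPD. Geometries and energies both carry a correction from a small network trained on similar steps at the potential's target DFT level. The climb comes out as a barrier of 15.8 kcal/mol, and the blind forecast of 16.0 kcal/mol for the barrier proved 0.2 kcal/mol too high. The barrier is counted from one conformer and arrangement of the partners, and a lower one is not ruled out.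

How do the two sides of the step compare? This step carries a -45.2 kcal/mol reaction energy between the two end minima.

A definition is needed for the next questions: GFN2-xTB yielded both the charges and the Wiberg bond orders. Which way has charge moved between the partners? The substrate has given up electron density at the transition state, and the cyclohexyl nitrile oxide has taken up electron density at the transition state.

How far have the bonds changed? The new bonds show a bond order of 0.26 for C3-C8 at the saddle point and a bond order of 0.19 for C1-O7. Among bonds present in the reactants stand a bond order of 1.69 for C3-C1, a bond order of 2.11 for C8-N6 and a bond order of 1.36 for N6-O7.

What remains is the distances, and a scale for them is needed. The finished ring has a C3-C8 distance of 1.50 Å in the path's last minimum and C1-O7 at 1.45 Å at the end of the path. For the carbon-carbon bond, the computation finds C3-C8 measuring 2.18 Å at the transition state, and the forecast of 2.23 Å for C3-C8 ended up 0.05 Å too long. For the carbon-oxygen bond, the optimised structure has C1-O7 at 2.29 Å at the saddle, and the guess of 2.38 Å for C1-O7 proved 0.09 Å too long.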